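`CC(=O)[N-:1]/[N+:7](C)=[N:8]/C(F)F.Br[C:4]#[CH:2]`

The bonds to make are N8-C2 and N1-C4, in the reaction as drawn: `CC(=O)[N-:1]/[N+:7](C)=[N:8]/C(F)F.Br[C:4]#[CH:2]>>CC(=O)[N:1]1[N:7](C)[N:8](C(F)F)[CH:2]=[C:4]1Br`. The step drawn here, read from left to right, is a 1,3-dipolar cycloaddition of an azimine to an alkyne.

The azimine, `CC(=O)[N-:1]/[N+:7](C)=[N:8]/C(F)F`, has a chain of three nitrogens: N1, N7 and N8. N1 carries the acetyl group and a formal negative charge. N7, in the middle, carries a methyl group and a formal positive charge; it has a single bond to N1 and a double bond to N8. N8 carries the difluoromethyl group. The alkyne, `[CH:2]#[C:4]Br`, is bromoacetylene: a triple bond C2-C4, with a hydrogen on C2 and the bromine on C4.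

The alkyne has two different ends, and the drawing says which meets which. N8, the end of the chain with the difluoromethyl group, bonds to C2, the carbon with the hydrogen. N1, the end with the acetyl group, bonds to C4, the carbon with the bromine. No bond vanishes in the drawing. N8-N7 drops to a single bond and C2-C4 drops to a double bond, in the same step in which the two new bonds form. At the saddle point the reacting atoms N1, N7, N8, C2 and C4 form a ring of five atoms.

The product, `CC(=O)[N:1]1[C:4](Br)=[CH:2][N:8](C(F)F)[N:7]1C`, has a new five-membered ring, closed by N8-C2 and N1-C4, with three nitrogens in a row and a double bond between C2 and C4. Its drawing has no formal charges: N1 now bears the acetyl group, N7 and C4, and N8 bears the difluoromethyl group, N7 and C2.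

B3LYP-D3(BJ)/def2-SVP for energies, geometries and harmonic frequencies alike, ideal gases at 298.15 K and 1 atm each; in this class two molecules meet at the saddle point, and barriers count from the separated molecules. From electronic to Gibbs free energy a barrier adds three changes: zero-point energy, thermal enthalpy, and entropy times minus the temperature. The barrier goes from 8.7 kcal/mol in electronic energy to 21.2 kcal/mol in free energy: by +12.5 kcal/mol. Two molecules become one unit at the saddle point, so free motion turns into vibration: the entropy term alone comes to +12.3 kcal/mol. 338 reactions counted for the class: a median correction of +13.7 kcal/mol, four in five between +12.1 kcal/mol and +14.7 kcal/mol; here it lies inside that range. What to try on a further reaction of the class: add 13.7 kcal/mol, allow a margin of 1.6 kcal/mol; at least four cases in five stayed inside that. For this reaction the sum is 22.4 kcal/mol, the computed barrier 21.2 kcal/mol: a gap of 1.2 kcal/mol, inside the margin.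

How often such an estimate holds was counted on some computed cases of the class; for further cases it may hold less often.

On the same geometries the more reliable ωB97M-V/def2-TZVP gives this step an electronic barrier of 15.9 kcal/mol.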